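The methoxy member is drawn as `N#C[C:5]#[N+:4][O-:1].CO[C:7]1=[CH:2]CCCC1=O>>CO[C@:7]12C(=O)CCC[C@H:2]1[C:5](C#N)=[N:4][O:1]2`, and the methyl member as `N#C[C:5]#[N+:4][O-:1].C[C:7]1=[CH:2]CCCC1=O>>C[C@@:7]12C(=O)CCC[C@@H:2]1[C:5](C#N)=[N:4][O:1]2`. As drawn, from left to right, either reaction is a 1,3-dipolar cycloaddition of a nitrile oxide to an alkene.

The single change between the two structures is the group on C7: a methoxy group in the methoxy member, a methyl group in the methyl member. This group sits directly on a reacting atom. The nitrile oxide, `N#C[C:5]#[N+:4][O-:1]`, is the same molecule in both members: O1 carries the negative formal charge, N4 the positive one, and a triple bond joins N4 to C5, which bears a cyano group. The alkene is a six-membered ring ketone, `CO[C:7]1=[CH:2]CCCC1=O` in the methoxy member and `C[C:7]1=[CH:2]CCCC1=O` in the methyl member. In its ring, C7 is attached to the ketone carbon and C2 bears one hydrogen, and the two are joined by a double bond. In both members two bonds form, C5-C2 and O1-C7. C2-C7 drops to a single bond, and C5-N4 drops to a double bond. The products are `CO[C@@:7]12[O:1][N:4]=[C:5](C#N)[C@@H:2]1CCCC2=O` and `C[C@:7]12[O:1][N:4]=[C:5](C#N)[C@H:2]1CCCC2=O`. Each is a bicycle in which a five-membered ring of O1, N4, C5, C2 and C7 is fused to the six-membered ketone ring. C5 keeps its cyano group, and C7 carries O1, C2, the ketone carbon and the varied group.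

The barriers are told at B3LYP-D3(BJ)/def2-SVP, in the gas phase, all of them; at 1.0 kcal/mol or less a gap counts as too close to call; both kinds of energy rest on the geometries computed at B3LYP-D3(BJ)/def2-SVP, and the harmonic frequencies are computed there too; both members' barriers are counted from the separated molecules; a zero-point-corrected energy holds the electronic energy and the zero-point energy of the harmonic vibrations. In electronic energy, the methoxy member has a barrier of 4.1 kcal/mol and the methyl member one of 8.2 kcal/mol: the methoxy member has the lower one, by 4.1 kcal/mol. In the zero-point-corrected energy one finds a barrier of 3.9 kcal/mol for the methoxy member and of 8.2 kcal/mol for the methyl member, a gap of 4.3 kcal/mol with the methoxy member as the lower. The methoxy member's barrier moves by -0.2 kcal/mol from electronic energy to the zero-point-corrected energy, the methyl member's by 0.0 kcal/mol; the methyl member's barrier less the methoxy member's makes a gap of +4.1 kcal/mol before the change and of +4.3 kcal/mol after, a move of 0.2 kcal/mol. Over 781 counted pairs, made of 884 reactions of this class, a single barrier moves by a median of 0.8 kcal/mol, the gap of a pair by a median of 0.2 kcal/mol, signs left aside; eight of ten gaps keep within 0.4 kcal/mol; the order that is called in electronic energy, in 445 pairs, stands in the zero-point-corrected energy in 422, is turned round in none and is too close to call in 23; the count holds this pair too. Where a further pair of the class comes in, take the gap in electronic energy as the estimate of the gap in the zero-point-corrected energy, usually to within 0.4 kcal/mol; a barrier by itself moves by 0.8 kcal/mol in the median, at least twice as far as a gap (0.2 kcal/mol); what is counted is how the change of the kind of energy carries through a pair, not the error of the harmonic treatment. With 0.2 kcal/mol, the move of this pair's gap lies within the 0.4 kcal/mol that eight of ten keep; the order of the two holds, with the methoxy member the lower in electronic energy as in the zero-point-corrected energy.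

How often such an estimate holds was counted on some computed cases of the class; for further cases it may hold less often.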